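The bonds to be made and broken can be read from the reaction as drawn, `c1coc(/[C:6]([CH3:7])=[CH:4]/[CH:3]=[O:8])n1>>c1coc([C:6](=[CH2:7])/[CH:4]=[CH:3]\[OH:8])n1`: H7-O8 forms and H7-C7 breaks.

As drawn, from left to right, this step is a [1,5] sigmatropic shift of hydrogen from a methyl group, cis to the carbonyl group, to the oxygen of an enone or enal, giving a dienol.

What is the molecule on the left? It is an enal with a methyl group and an oxazole ring on its far alkene carbon. C3 is the aldehyde carbon and O8 its carbonyl oxygen. C7 is the methyl carbon, and H7 is one of its three hydrogens. The oxazole ring stands on C6, joined through the ring carbon that lies between the ring's oxygen and its nitrogen.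

What is the molecule on the right? It is a dienol, an isomer of the enal. O8 is a hydroxyl oxygen on C3 and holds the former H7. C7 is a terminal methylene carbon with two hydrogens. As drawn, O8 and C6 stand on the same side of the C4-C3 double bond.

How do the bonds of the chain differ between the two sides? The atoms C7, C6, C4, C3 and O8 form an open chain of five, with H7 bonded to one end on the left and to the other end on the right. C7-C6 rises to a double bond, and C4-C3 rises to a double bond. C6-C4 drops to a single bond, and C3-O8 drops to a single bond.

The class is one in which one molecule becomes another; a reaction energy here is the product side's energy less the reactant side's, taken between the reactant and the product, each at its lowest located minimum; the level is B3LYP-D3(BJ)/def2-SVP in the gas phase, for geometries and harmonic frequencies too; 298.15 K, every species an ideal gas at 1 atm. This step's reaction energy is 2.1 kcal/mol in electronic energy and 4.1 kcal/mol in free energy: a correction of +2.0 kcal/mol. By itself the entropy term is +1.3 kcal/mol: no molecule is gained or lost, so little free motion is traded for vibration or back; the rest of the correction, +0.7 kcal/mol, is zero-point energy and thermal enthalpy. Class aside, over 14,077 computed steps in which one molecule becomes another, none larger than 26 non-hydrogen atoms, the median correction is 0.0 kcal/mol, four in five from -1.7 kcal/mol to +2.8 kcal/mol; a step of an unknown class can go by its electronic reaction energy alone, give or take 2.8 kcal/mol. For the 153 steps counted in this class alone the correction has a median of +1.3 kcal/mol and spans +0.9 kcal/mol to +1.9 kcal/mol in four cases of five; this step's own correction lies over that range. Knowing the class sharpens the estimate: add 1.3 kcal/mol to the electronic reaction energy of a further step to reach the one in free energy, margin 0.6 kcal/mol (how far that range reaches from its median); both margins are on the correction between the two kinds of energy, neither on the level's own error. Here the rule by the count of molecules leaves 2.1 kcal/mol as it stands, and the calculation gives 4.1 kcal/mol: a gap of 2.0 kcal/mol, inside that rule's margin of 2.8 kcal/mol. The class's rule yields 2.1 kcal/mol plus 1.3 kcal/mol, that is 3.4 kcal/mol, and leaves 0.7 kcal/mol to the computed 4.1 kcal/mol: outside the class's margin of 0.6 kcal/mol; of the two the class's rule lands nearer.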